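Two bonds have to be made in `C1C[N+:4]([O-:1])=[CH:3]C1.CN(C)C(=O)[C:8]#[N:2]>>CN(C)C(=O)[C:8]1=[N:2][C@@H:3]2CCC[N:4]2[O:1]1`: C3-N2 and O1-C8 form, and none breaks as drawn. The first reactant is built on a five-membered ring of one nitrogen and four carbons. In it, N4 carries a positive formal charge and is double-bonded to C3, and it also holds O1, which carries a negative formal charge. C3 bears one hydrogen and a ring methylene, and N4 bears a ring methylene of its own. The second reactant is an open-chain molecule with the triple bond C8-N2 at one end. N2 is terminal and bears no other group. C8 is joined to the carbonyl carbon of a dimethylamide group, whose nitrogen bears two methyl groups. In the same step that makes the two new bonds, C3-N4 drops to a single bond and N2-C8 drops to a double bond. The product contains a new five-membered ring. The atoms of this ring are O1, C8, N2, C3 and N4, and the formal charges on O1 and N4 are gone. C3 is now a stereocentre bearing N2, N4, a hydrogen and a ring methylene, while C8 bears O1, the double bond to N2 and the dimethylamide group.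

For this reaction's class there is a card (a summary in numbers, counted over reactions of one class), made from 32 reactions that we computed ourselves; as drawn, each is a 1,3-dipolar cycloaddition of a nitrone to a nitrile; they all pair a nitrone with a cyanoformate ester, a carbamoyl cyanide, a sulfonyl cyanide or an N,N-disubstituted cyanamide. Energies are electronic energies at ωB97M-V/def2-TZVP//B3LYP-D3(BJ)/def2-SVP in the gas phase; a barrier counts from the separated molecules. From 3.2 kcal/mol to 12.9 kcal/mol run the middle eight tenths of the card's barriers; the median of all is 7.8 kcal/mol. For a member left out, the estimate by the others' median lies 3.6 kcal/mol from its calculated barrier on the mean; it comes within two kcal/mol for 19% of the members. The card's estimate for this reaction, made without it, comes to 8.3 kcal/mol. Calculated, this reaction's barrier is 7.1 kcal/mol. This reaction's barrier falls inside the span of eight of ten of the card's barriers. The estimate stands 1.2 kcal/mol too high, which is smaller than the 3.6 kcal/mol that the card errs by on the mean. At the saddle point, C3-N2 spans 1.98 Å to 2.14 Å over the card's middle eight tenths, is estimated at 2.07 Å and calculated at 1.98 Å; O1-C8 spans 1.76 Å to 1.98 Å over the card's middle eight tenths, is estimated at 1.82 Å and calculated at 1.88 Å.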